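Notes to self on the step `C[C:2](=[CH2:9])[CH:8]1N[CH:3]1[CH3:7]>>C[C:2]([CH3:9])=[CH:8]N[CH:3]=[CH2:7]`. Start with what sits where in `[CH2:9]=[C:2](C)[CH:8]1N[CH:3]1[CH3:7]`. The three-membered ring is made of C8, the nitrogen and C3. C8 carries an isopropenyl group: C2 is bonded to C8, to a methyl group and, by a double bond, to the methylene end C9. C3 carries the methyl group C7, and H7 is one of its hydrogens. In the product `C=CNC=C(C)C` the ring is gone and the nitrogen links two alkene units.

Reading the bonds off the two drawings: C7-H7 breaks and C9-H7 forms, so the hydrogen moves from one end of the chain to the other. C8-C3 breaks, which opens the ring. C3-C7 rises to a double bond, C2-C8 rises to a double bond, and C9-C2 drops to a single bond. At the saddle point the reacting atoms H7, C7, C3, C8, C2 and C9 form a ring of six atoms.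

How high is the climb over that saddle point, and how far does the number move when the level changes on the same set of optimised structures? Convention for everything below: barriers are counted from the minimum at the reactant end of the path; unless something else is named they are given in electronic energy, in the gas phase, at B3LYP-D3(BJ)/def2-SVP.

At the level of the geometries, the calculation gives a barrier of 36.3 kcal/mol in electronic energy above the minimum at the reactant end of the path at B3LYP-D3(BJ)/def2-SVP in the gas phase. The same level gives a reaction energy of -16.6 kcal/mol in electronic energy between the minima at the two ends of the path at B3LYP-D3(BJ)/def2-SVP in the gas phase.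

Next, the same functional with its dispersion term left off. The calculation gives a barrier of 37.0 kcal/mol in electronic energy above the minimum at the reactant end of the path at B3LYP/def2-SVP//B3LYP-D3(BJ)/def2-SVP in the gas phase, along with a reaction energy of -18.1 kcal/mol in electronic energy between the minima at the two ends of the path at B3LYP/def2-SVP//B3LYP-D3(BJ)/def2-SVP in the gas phase. Against the starting level, going from B3LYP-D3(BJ)/def2-SVP to B3LYP/def2-SVP//B3LYP-D3(BJ)/def2-SVP, in electronic energy in the gas phase, moves the barrier, counted from the minimum at the reactant end of the path, by 0.6 kcal/mol, which counts as about the same.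

Then the other functional with the other basis set. Here the calculation gives a barrier of 42.6 kcal/mol in electronic energy above the minimum at the reactant end of the path at ωB97M-V/def2-TZVP//B3LYP-D3(BJ)/def2-SVP in the gas phase. For the two ends of the path it gives a reaction energy of -10.4 kcal/mol in electronic energy between the minima at the two ends of the path at ωB97M-V/def2-TZVP//B3LYP-D3(BJ)/def2-SVP in the gas phase. As for the shift, going from B3LYP-D3(BJ)/def2-SVP to ωB97M-V/def2-TZVP//B3LYP-D3(BJ)/def2-SVP, in electronic energy in the gas phase, raises the barrier, counted from the minimum at the reactant end of the path, by 6.3 kcal/mol.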